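`o1[cH:6][cH:1][cH:5][cH:3]1.COC(=O)[C:7](F)=[CH2:9]>>COC(=O)[C@:7]1(F)[C@H:3]2O[C@H:6]([CH:1]=[CH:5]2)[CH2:9]1`

`o1[cH:6][cH:1][cH:5][cH:3]1.COC(=O)[C:7](Br)=[CH2:9]>>COC(=O)[C@:7]1(Br)[C@H:3]2O[C@H:6]([CH:1]=[CH:5]2)[CH2:9]1`

One class holds both reactions shown: taken from left to right as drawn, either one is a Diels-Alder reaction.

The fluoro member and the bromo member share one left-hand molecule, a five-membered ring of one oxygen atom and the carbons C6, C1, C5 and C3, with double bonds C6-C1 and C5-C3. Its partner on that side is in each case an alkene whose methylene end is C9 and whose other end, C7, bears a methyl ester group and a halogen. The right-hand side of each member is a single molecule. C6-C9 is a new bond there, and so is C3-C7. C3, C7, C9, C6, C1 and C5 make up a six-membered ring of carbons, and the oxygen atom bridges C3 and C6. The double bonds of the left-hand side are gone: C6-C1 drops to a single bond, C5-C3 drops to a single bond, C9-C7 drops to a single bond, and C1-C5 rises to a double bond. The one group changed is the halogen: fluorine in the fluoro member, bromine in the bromo member. On both sides it sits directly on C7, an atom whose bonds change; on the right-hand side that carbon is also bonded to C3.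

One definition serves both members: right-hand side less left-hand side, taken between the separate, relaxed molecules of the two sides; reactants and products keep the structures optimised at B3LYP-D3(BJ)/def2-SVP, where their harmonic frequencies are computed as well; the level B3LYP-D3(BJ)/def2-SVP and the gas phase are common to the four reaction energies; a difference of 1.0 kcal/mol or less is too close to call; above that, the lower reaction energy is the more negative or less positive one; in the free energies the temperature is 298.15 K and each molecule is an ideal gas at 1 atm; both reactions join two molecules into one; the entropy lost with the free motion of two molecules enters only the free energy, with a plus sign. Taken in electronic energy, the reaction energy is -8.2 kcal/mol in the fluoro member's case and -10.6 kcal/mol in the bromo member's, so that the bromo member lies 2.4 kcal/mol lower. In free energy, 8.1 kcal/mol is computed as the reaction energy of the fluoro member, 6.4 kcal/mol as that of the bromo member: a difference of 1.7 kcal/mol, and the bromo member lies lower. Run the bromo member's reaction forwards and the fluoro member's backwards, on paper: the energy of that exchange is the bromo member's reaction energy less the fluoro member's. The step from electronic energy to free energy changes the reaction energy of the fluoro member by +16.3 kcal/mol and that of the bromo member by +17.0 kcal/mol; the difference was -2.4 kcal/mol and becomes -1.7 kcal/mol: a change of 0.7 kcal/mol. For 3,577 pairs from 3,821 reactions of the class, by size, reaction energies shift by 18.9 kcal/mol in the median and differences change by 0.4 kcal/mol; eight in ten differences change by no more than 0.8 kcal/mol; for the 2,301 pairs that can be ranked in electronic energy, the ranking in free energy is the same in 2,071, reversed in none and too close to call in 230; that count includes this pair. If a further pair from the class is to be judged, take the difference in free energy to be its value in electronic energy: within 0.8 kcal/mol of that value eight times out of ten; of the 2,301 ranked pairs the ranking survives in 2,071; one reaction energy alone shifts by 18.9 kcal/mol in the median, at least double the 0.4 kcal/mol of a difference; agreement between the two settings is counted; the accuracy of the harmonic treatment is a separate matter. For this pair the rule is off by 0.7 kcal/mol, a miss within the 0.8 kcal/mol that covers eight pairs in ten; the bromo member stays the lower member, in electronic energy and in free energy.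

How often such an estimate holds was counted on some computed cases of the class; for further cases it may hold less often.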